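Which bonds have to be made and which broken, and between which labelled atoms? Read them off the reaction as drawn: `C[N+:7](=[CH2:2])[CH2-:8].Brc1ccc([C:3]#[CH:1])cc1>>C[N:7]1[CH2:2][CH:1]=[C:3](c2ccc(Br)cc2)[CH2:8]1`. The step drawn here, read from left to right, is a 1,3-dipolar cycloaddition of an azomethine ylide to an alkyne.

Two new bonds stand on the product side: C2-C1 and C8-C3. And what is gone? No pair of bonded atoms comes apart. C2-N7, drawn double on the left, drops to a single bond, and C1-C3, drawn triple on the left, is a double bond on the right.

Now the molecules. What is `[CH2:2]=[N+:7]([CH2-:8])C`? It is a neutral molecule that carries two formal charges: N7 is positive and bears a methyl group, C8 is a negatively charged methylene end on N7, and C2 is the methylene end double-bonded to N7. What is `[CH:1]#[C:3]c1ccc(Br)cc1`? It is a terminal alkyne: C1 carries one hydrogen, and C3 carries a benzene ring with a bromine atom para to that attachment. And the product, `C[N:7]1[CH2:2][CH:1]=[C:3](c2ccc(Br)cc2)[CH2:8]1`? It is a ring of five atoms in which neither formal charge remains. C2 and C8 are its two methylene carbons, C1 is its ring carbon with one hydrogen, and C3 is its ring carbon with the bromophenyl group.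

By reaction energy is meant the difference between the separate, relaxed molecules of the two sides; the comparison is of electronic energies in the gas phase; the two levels differ in how the energy is computed, not in the structures: the geometries are those of B3LYP-D3(BJ)/def2-SVP. This step's reaction energy is -79.9 kcal/mol at B3LYP/def2-SVP and -86.4 kcal/mol at B3LYP-D3(BJ)/def2-SVP: a shift of -6.5 kcal/mol. Over 482 counted steps of this class, the shift has its median at -7.4 kcal/mol; -9.2 kcal/mol to -6.0 kcal/mol holds eight of ten; this step, one of those counted, lies inside that span. As to a further step of the class, take 7.4 kcal/mol off the value at B3LYP/def2-SVP, and the result estimates that step's reaction energy at B3LYP-D3(BJ)/def2-SVP, with a margin of 1.8 kcal/mol (how far that span reaches from its median); that margin is on the change of level alone. Worked on this step, -79.9 kcal/mol less 7.4 kcal/mol makes -87.3 kcal/mol; at B3LYP-D3(BJ)/def2-SVP the calculation gives -86.4 kcal/mol, a gap of 0.9 kcal/mol, inside the margin.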